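Notes to self, starting at the reactant end of the path, where every bond is still as drawn: `CC(C)/[CH:6]=[S+:3]/[O-:4].CNC(=O)[CH:8]=[CH2:2]>>CNC(=O)[C@@H:8]1[O:4][S:3][C@@H:6](C(C)C)[CH2:2]1`.

The step drawn here, read from left to right, is a 1,3-dipolar cycloaddition of a sulfine (a thiocarbonyl oxide) to an alkene.

Left partner: the sulfine `CC(C)/[CH:6]=[S+:3]/[O-:4]`. Its reacting chain runs C6, S3, O4. C6 carries one hydrogen and an isopropyl group and is doubly bonded to S3. S3 has a formal plus charge and O4 a formal minus charge, and S3 is the one neighbour of O4.

Right partner: the alkene `CNC(=O)[CH:8]=[CH2:2]`. C2 is its bare methylene end, with two hydrogens and nothing else. C8 is the inner alkene carbon: it carries one hydrogen and the carbonyl carbon of a methylamide group, whose nitrogen holds one methyl group and one hydrogen. The amide group therefore stands directly on C8, and C2 has no substituent at all.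

Now the bond changes, reading across the arrow to `CNC(=O)[C@@H:8]1[O:4][S:3][C@@H:6](C(C)C)[CH2:2]1`. C6-C2 forms: the sulfine carbon with the isopropyl group joins the methylene end of the alkene. O4-C8 forms: the sulfine oxygen joins the alkene carbon with the amide group. That makes two new bonds, and both ends of each partner are used. C6-S3 drops to a single bond. C2-C8 drops to a single bond. The S3-O4 link is drawn single on both sides of the arrow. Nothing breaks outright as drawn. The formal charges on S3 and O4 are gone in the product, which is neutral as drawn, with S3 holding two single bonds, one to C6 and one to O4.

Going round the product `CNC(=O)[C@H:8]1[CH2:2][C@H:6](C(C)C)[S:3][O:4]1`: C8 to O4, O4 to S3, S3 to C6, C6 to C2, C2 back to C8, so a ring closes with oxygen and sulfur adjacent. The isopropyl group stays on C6, the methylamide group stays on C8, and C2 is the ring methylene between them. C6 and C8 are stereocentres as drawn, each with one hydrogen.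

At the saddle point the reacting atoms form a ring of five atoms, and the shape is exo, with the amide carbonyl group s-cis to the reacting C2-C8 double bond.

Energies are electronic, at B3LYP-D3(BJ)/def2-SVP in the gas phase, counted from the complex of the two partners; how far a bond has come means the share made of its change in Wiberg bond order between the path's two ends.

The step has a barrier of 14.7 kcal/mol and a reaction energy of -36.7 kcal/mol.

The saddle point has C6-C2 at 2.08 Å (bond order 0.46) and O4-C8 at 2.28 Å (bond order 0.28).

37%: so far, on the mean, the two forming bonds have come at the saddle point; over 299 steps of the class, computed alike, the median is 37%, and the middle eight tenths run from 33% to 39%: this step lies inside that span.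

Halved at the median of their reaction energies, -30.6 kcal/mol, these steps show a median of 36% at the saddle points of the more downhill half and of 38% in the other half: in this class the bonds have come less far at the saddle points of the more downhill steps; this step is of the more downhill half.

Its class beside two others computed alike, in the order of their median reaction energies; each gives that median and the median of how far the bonds have come at the saddle points: 145 steps of the kind a 1,3-dipolar cycloaddition of an azide to an alkyne: -66.6 kcal/mol, 22%; this step's own class, 299 steps: -30.6 kcal/mol, 37%; 45 steps of the kind a loss of dihydrogen from a cyclohexa-1,4-diene to an arene: -3.4 kcal/mol, 47%.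

Eight of ten or more of the steps of this step's class keep within 4 points of its median; allow for as much on a next step of the class; less far the more downhill that next step is. A basis as small as def2-SVP describes oxidised sulfur poorly. On the same geometries the more reliable ωB97M-V/def2-TZVP gives this step a barrier of 22.7 kcal/mol and a reaction energy of -30.2 kcal/mol. At ωB97M-V/def2-TZVP the median reaction energy for this step's class would be about -27 kcal/mol in place of -30.6 kcal/mol.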